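Notes on this one, starting at the reactant end of the path, with the atoms where the drawing puts them. The step as drawn, labelled: `COc1ccc(/[N:1]=[CH:9]/[C:4](C)=[N+:5]=[N-:2])cc1>>COc1ccc(-[n:1]2[cH:9][c:4](C)[n:5][n:2]2)cc1`. As drawn, from left to right, this step is a ring closure of an alpha-diazoimine to a 1,2,3-triazole.

Read the reactant along its chain. The benzene ring carries the methoxy group and, para to it, N1. N1 is double-bonded to C9, and C9 carries one hydrogen. C9 is single-bonded to C4, and C4 holds the methyl group. C4 is double-bonded to N5, and N5 is double-bonded to N2, with the formal plus charge on N5 and the formal minus charge on N2. So the chain runs N1, C9, C4, N5, N2, and its two ends are unbonded in the reactant.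

Now the other side of the arrow. The aryl group stays on N1, the methyl group stays on C4, and N1 is bonded to N2, so the chain has closed on itself. The product as drawn holds a five-membered ring, attached to the benzene ring. N1-N2 is the one bond that forms, and no bond is lost as drawn. Further bonds change in order only. Bond orders are Wiberg bond orders in the IAO basis. By those computed orders C9-C4 goes up, and N1-C9 and N5-N2 go down. In the Kekulé form of the product, N5-N2 is still written as a double bond, and C4-N5 drops to a single bond.

Open points for later: how high is the barrier, where along the path does the transition state lie, how many stages does the path have, and how far has N1-N2 come at chosen places?

What follows is electronic energy at B3LYP-D3(BJ)/def2-SVP in the gas phase wherever nothing else is named, with each barrier counted from the minimum at the reactant end of the path. The thing to watch is the gap between the two chain ends, N1 and N2. 25% into the stretch of the path in which the bonds change, the electronic energy at B3LYP-D3(BJ)/def2-SVP in the gas phase stands at 6.5 kcal/mol above the minimum at the reactant end of the path; N1-N2 is 2.35 Å long (bond order 0.26). Where does the transition state fall on that stretch? The transition state comes at 29% of the stretch of the path in which the bonds change. Judged by how far the bond changes have come, the transition state is early. And its height? The step has a barrier of 6.6 kcal/mol in electronic energy above the minimum at the reactant end of the path at B3LYP-D3(BJ)/def2-SVP in the gas phase. Beside it stands a barrier of 8.8 kcal/mol in electronic energy above the minimum at the reactant end of the path at ωB97M-V/def2-TZVP//B3LYP-D3(BJ)/def2-SVP in the gas phase.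

How many stages? The path has a single stage. Where on the stretch does the new bond reach the midpoint of its change? N1-N2 is half changed at 63% of the stretch of the path in which the bonds change.

One more look at the gap between N1 and N2, this time at the other end of the stretch. 99% into the stretch of the path in which the bonds change, the electronic energy at B3LYP-D3(BJ)/def2-SVP in the gas phase stands at 14.0 kcal/mol below the minimum at the reactant end of the path; N1-N2 is 1.43 Å long (bond order 1.16). The point at 99% of that stretch is not the path's end: its energy stands 7.7 kcal/mol above the minimum at the product end of the path. Overall the calculation gives a -21.7 kcal/mol reaction energy in electronic energy between the minima at the two ends of the path at B3LYP-D3(BJ)/def2-SVP in the gas phase.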